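Start with the ring of five reacting atoms at the saddle point, which you can read out of this reaction: `Fc1cccc([C:6]#[N+:2][O-:3])c1.COC[C:1]#[CH:9]>>COC[c:1]1[c:6](-c2cccc(F)c2)[n:2][o:3][cH:9]1`. As drawn, from left to right, this step is a 1,3-dipolar cycloaddition of a nitrile oxide to an alkyne.

What does the left side hold? In the nitrile oxide, C6 carries the fluorophenyl ring, N2 has the formal positive charge and O3 the formal negative one. In the alkyne, C1 carries the methoxymethyl group and C9 carries a hydrogen. Which bonds must form? Two of them: C6-C1 and O3-C9. Walk round the ring and you pass C6, N2, O3, C9 and C1, then return to C6. Of these links, C6-N2, N2-O3 and C1-C9 are there from the start, and the two new bonds close the circuit.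

Where do the structures come from? The saddle point and the minima on both sides were optimised at B3LYP-D3(BJ)/def2-SVP in the gas phase. Every other level you meet here is a single point on those geometries. Now you have two open questions. How high is the barrier of this step? And how far does that number differ from one level to another?

For the energies, unless the sentence names something else, read every energy as electronic energy at B3LYP-D3(BJ)/def2-SVP in the gas phase and every barrier as measured from the separated molecules. At the geometry's own level, the calculation gives the step a 9.8 kcal/mol barrier at B3LYP-D3(BJ)/def2-SVP in the gas phase, in electronic energy, above the separated molecules. Now turn to the single points. The first of them gives you an 18.4 kcal/mol barrier at B3LYP/def2-SVP//B3LYP-D3(BJ)/def2-SVP in the gas phase, in electronic energy, above the separated molecules. What about the remaining one? There you find a 10.2 kcal/mol barrier at PBE0-D3(BJ)/def2-SVP//B3LYP-D3(BJ)/def2-SVP in the gas phase, in electronic energy, above the separated molecules.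

Now the other end of the path: what separates the two sides of the step? The geometry's own level gives a -83.5 kcal/mol reaction energy at B3LYP-D3(BJ)/def2-SVP in the gas phase, in electronic energy, between the separate, relaxed molecules of the two sides. Beside it you can write a -75.8 kcal/mol reaction energy at B3LYP/def2-SVP//B3LYP-D3(BJ)/def2-SVP in the gas phase, in electronic energy, between the separate, relaxed molecules of the two sides. The last entry for this step is a -91.2 kcal/mol reaction energy at PBE0-D3(BJ)/def2-SVP//B3LYP-D3(BJ)/def2-SVP in the gas phase, in electronic energy, between the separate, relaxed molecules of the two sides.

Back to the barrier, then, with the single points set against the geometry's own level, in the same order as before. How large is the first shift? In electronic energy in the gas phase, the change from B3LYP-D3(BJ)/def2-SVP to B3LYP/def2-SVP//B3LYP-D3(BJ)/def2-SVP raises the barrier, counted from the separated molecules, by 8.6 kcal/mol. And the second? In electronic energy in the gas phase, the change from B3LYP-D3(BJ)/def2-SVP to PBE0-D3(BJ)/def2-SVP//B3LYP-D3(BJ)/def2-SVP moves the barrier, counted from the separated molecules, by 0.4 kcal/mol: the two values count as about the same.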